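The reactants are `C[C:4](C)=[CH:6]N` and `C[CH2:3][CH:5]=O`. In the first, a carbon-carbon double bond joins C4 and C6. C4 carries two methyl groups and no hydrogen, while C6 carries the amino group and one hydrogen. In the second, C5 is the aldehyde carbon, holding its oxygen and its hydrogen, and C3 is the methylene carbon of the ethyl group sitting on C5.

Every channel breaks C3-C5, and two new carbon-carbon bonds form. C4-C6 drops to a single bond in each case. Each transition state has the reacting atoms in a ring of four atoms: C3, C4, C5 and C6. The fork is a simple question for anyone drawing the products: which carbon of the double bond gets the ethyl group, and which gets the formyl group?

Channel 3 is drawn as `C[C:4](C)=[CH:6]N.C[CH2:3][CH:5]=O>>C[C:4](C)([CH:6](N)[CH:5]=O)[CH2:3]C`. Here C3-C4 forms and C5-C6 forms. Its product, `C[CH2:3][C:4](C)(C)[CH:6](N)[CH:5]=O`, has the ethyl group on C4 beside the two methyl groups, and the formyl group on C6 beside the amino group. Channel 2 is drawn as `C[C:4](C)=[CH:6]N.C[CH2:3][CH:5]=O>>C[C:4](C)([C@H:6](N)[CH:5]=O)[CH2:3]C`, with the very same bonds forming and breaking. The one difference in the drawing is the configuration given at C6 in its product, `CCC(C)(C)[C@H](N)C=O`. These two channels are one and the same reaction, which gives both enantiomers, and any gap between their numbers comes only from the shapes of the structures computed, not from the hand or stereo mark drawn. Channel 1 is drawn as `C[C:4](C)=[CH:6]N.C[CH2:3][CH:5]=O>>C[C:4](C)([CH:5]=O)[CH:6](N)[CH2:3]C`, and it swaps the partners: C3-C6 forms and C5-C4 forms. Its product, `C[CH2:3][CH:6](N)[C:4](C)(C)[CH:5]=O`, has the formyl group on C4 and the ethyl group on C6.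

The forecaster reasoned that the nitrogen lone pair would push electron density through the double bond onto C4. It reasoned that the two methyl groups would enrich C4 further. The forecaster argued that channel 1 would suit the natural polarity, because C5 would be the electron-poor carbon bonding to C4. It reasoned that positive character would develop at C6 next to nitrogen, and that the ethyl group would find a low-energy place there. The forecaster thought that channels 2 and 3 would fight that polarity, because the nucleophilic carbon would have to accept an alkyl group. It judged that these two would differ only in the configuration produced at C6, but it was mistaken to see a difference there, since they are the same reaction, which gives both enantiomers. The forecaster expected that channel 1 would have the lowest barrier, that channel 2 would come next and that channel 3 would lie slightly above channel 2.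

Barriers are counted from the separate reactants, each as the data set optimised it on its own; unless something else is named they are given in electronic energy, in the gas phase, at B3LYP-D3/TZVP. The energies are the RGD1 data set's own, at B3LYP-D3/TZVP; the set assigned each saddle point to its reaction with a trained classifier and reports no path followed from any of them at a DFT level; bond orders and charges are ours, at B3LYP-D3(BJ)/def2-SVP on the data set's geometries. The blind forecast that the barriers would rise in the order channel 1, channel 2 and channel 3 holds as far as the calculation tells them apart: in rising order of the barrier in electronic energy at B3LYP-D3/TZVP in the gas phase (above the separate reactants, each as the data set optimised it on its own): channel 1, 52.5 kcal/mol; channel 2, 62.9 kcal/mol, and channel 3, 63.9 kcal/mol, about the same.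

Channel 1 has the smallest barrier of the channels told here, and the barrier in electronic energy at B3LYP-D3/TZVP in the gas phase (above the separate reactants, each as the data set optimised it on its own) of channel 2 lies 10.4 kcal/mol above that of channel 1. For channel 3, the barrier in electronic energy at B3LYP-D3/TZVP in the gas phase (above the separate reactants, each as the data set optimised it on its own) of channel 3 lies 11.4 kcal/mol above that of channel 1. Across the three, the calculation finds a range of 11.4 kcal/mol between the smallest and the largest value of the barrier in electronic energy at B3LYP-D3/TZVP in the gas phase (above the separate reactants, each as the data set optimised it on its own) in the series.

Now the reaction energies. Channel 3 comes to a reaction energy of -13.2 kcal/mol in electronic energy at B3LYP-D3/TZVP in the gas phase (between the molecules of the two sides, each as the data set optimised it on its own) on channel 3. Channel 2 comes to a reaction energy of -13.2 kcal/mol in electronic energy at B3LYP-D3/TZVP in the gas phase (between the molecules of the two sides, each as the data set optimised it on its own) on channel 2. Channel 1 shows a reaction energy of -14.2 kcal/mol in electronic energy at B3LYP-D3/TZVP in the gas phase (between the molecules of the two sides, each as the data set optimised it on its own) on channel 1.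

What do the changing bonds look like at each saddle point? By bond order is meant the Wiberg bond order in the IAO basis, at B3LYP-D3(BJ)/def2-SVP on the data set's geometries.

In channel 3, C5-C6 stands at 80% of its change in bond order at the transition state of channel 3, C3-C5 stands at 46% of its change in bond order, and C3-C4 stands at 26% of its change in bond order. Putting the new bond at C6 beside the other two, C5-C6 is further along than C3-C4 at the transition state of channel 3, and C5-C6 is further along than C3-C5 at the transition state of channel 3. The three forming and breaking bonds have made 51% of their change in bond order on average at the transition state of channel 3, and that saddle point has a synchronicity of 0.71 at the transition state of channel 3.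

Channel 2 has the same bonds to look at: C5-C6 stands at 81% of its change in bond order at the transition state of channel 2, C3-C5 stands at 48% of its change in bond order, and C3-C4 stands at 27% of its change in bond order. Here too the new bond at C6 is the one to compare: at the transition state of channel 2, C3-C4 is less advanced than C5-C6, and at the transition state of channel 2, C3-C5 is less advanced than C5-C6. The three forming and breaking bonds have made 52% of their change in bond order on average at the transition state of channel 2, and that saddle point has a synchronicity of 0.72 at the transition state of channel 2.

Channel 1 has its new bonds on the swapped carbons: C5-C4 stands at 85% of its change in bond order at the transition state of channel 1, C3-C5 stands at 49% of its change in bond order, and C3-C6 stands at 23% of its change in bond order. Turning to the new bond at C4, at the transition state of channel 1, C3-C6 is less advanced than C5-C4, and at the transition state of channel 1, C5-C4 is further along than C3-C5. The three forming and breaking bonds have made 52% of their change in bond order on average at the transition state of channel 1, and that saddle point has a synchronicity of 0.69 at the transition state of channel 1.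

The transition state is central in all three channels.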